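`C[O:9][C:3][CH2:4]OC(F)(F)F`

For the shift of H4 from C4 to C3 in `C[O:9][C:3][CH2:4]OC(F)(F)F`, how high is the barrier on the way to each of the two possible alkenes, and in what do the two transition states differ?

The bond to be made is H4-C3, and the bond to be broken is H4-C4. With its reacting atoms labelled, the reactant is `C[O:9][C:3][CH2:4]OC(F)(F)F`. C3 is bonded to O9 and to C4 and carries no hydrogen, and O9 is the oxygen of the methoxy group. C4 carries H4, one further hydrogen and the oxygen of the trifluoromethoxy group. With the former H4 on C3, each of these two carbons carries one hydrogen, and C4-C3 rises to a double bond. Neither oxygen leaves its carbon in the drawing.

That double bond can come out in two ways. The E-alkene is `CO/C=C/OC(F)(F)F`, and the step that leads to it is drawn as `C[O:9][C:3][CH2:4]OC(F)(F)F>>C[O:9]/[CH:3]=[CH:4]/OC(F)(F)F`. The Z-alkene is `CO/C=C\OC(F)(F)F`, and its step is drawn as `C[O:9][C:3][CH2:4]OC(F)(F)F>>C[O:9]/[CH:3]=[CH:4]\OC(F)(F)F`. In the E-alkene the methoxy group and the trifluoromethoxy group stand on opposite sides of the double bond. In the Z-alkene they stand on one side. Both paths start from one reactant and share their bond changes, so the fork lies in the geometry of the new double bond alone.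

Four questions are open. How high is the barrier on each path? How far have the breaking bond and the forming bond come at each transition state, and is one of them further along than the other? Where on the way from reactant to product does each transition state stand? And how do the two products compare in energy?

The barriers come first, and with them the convention for every energy in this answer: the setting, unless another is named: electronic energy, ωB97M-V/def2-TZVP//B3LYP-D3(BJ)/def2-SVP, the gas phase, with a barrier measured from the reactant at its lowest located minimum. From the Z-alkene path to the E-alkene path the barrier in electronic energy above the reactant at its lowest located minimum at ωB97M-V/def2-TZVP//B3LYP-D3(BJ)/def2-SVP in the gas phase goes up by 6.1 kcal/mol, from 19.8 kcal/mol to 25.9 kcal/mol. On these barriers, the Z-alkene path is favoured over the E-alkene path, of the paths computed.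

The next task is to look inside the two transition states. For the language of bond change, by bond order is meant the Wiberg bond order in the IAO basis, at B3LYP-D3(BJ)/def2-SVP. Start with the path to the E-alkene and follow H4 on its way from C4 to C3: H4-C4 and H4-C3 are about equally far along at the E-alkene transition state. For the path to the Z-alkene, H4-C4 and H4-C3 are about equally far along at the Z-alkene transition state. As for the place of the saddle point between reactant and product, the transition state is central in both paths. Set side by side, bond by bond, the two paths are about the same in the mean share of their change in bond order that the two forming and breaking bonds have made, the share of its change in bond order that H4-C3 has made, the share of its change in bond order that H4-C4 has made and the synchronicity, all at the transition state.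

That leaves the products. Turning from the saddle points to the two alkenes, the reaction energy in electronic energy between the reactant and the product, each at its lowest located minimum at ωB97M-V/def2-TZVP//B3LYP-D3(BJ)/def2-SVP in the gas phase on the Z-alkene path, -45.1 kcal/mol, is higher than that on the E-alkene path, -46.2 kcal/mol. Finally, with the energies of the geometry optimisation itself, the barrier in electronic energy above the reactant at its lowest located minimum at B3LYP-D3(BJ)/def2-SVP in the gas phase on the Z-alkene path, 18.8 kcal/mol, is lower than that on the E-alkene path, 25.9 kcal/mol.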